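`C[Si](C)(C)O/[C:7](=[CH:2]/[O:5][C:1](C)=O)[C:6](C)=[O:9]`

What sits on the reacting atoms? C7 carries a trimethylsilyloxy group and is joined by a double bond to C2, a carbon with one hydrogen. C2 also carries O5, the ester oxygen of an acetate: O5 is bonded to C1, a carbonyl carbon that bears a methyl group and its own doubly bonded oxygen. The remaining neighbour of C7 is C6, the carbonyl carbon of an acetyl group, with O9 as its doubly bonded oxygen and a methyl group as its third substituent. The reaction as drawn is `C[Si](C)(C)O/[C:7](=[CH:2]/[O:5][C:1](C)=O)[C:6](C)=[O:9]>>C[Si](C)(C)O/[C:7]([CH:2]=[O:5])=[C:6](\C)[O:9][C:1](C)=O`.

Which group changes its place? The acyl group built around C1 stands on O5 on the left and on O9 on the right. O5-C1 breaks and O9-C1 forms.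

What happens to the chain between the two oxygens? O5 and O9 are linked through C2, C7 and C6. On the product side, O5 is the oxygen of an aldehyde group on C7: C2-O5 rises to a double bond, and C7-C2 drops to a single bond. O9 has become an ester oxygen on C6: O9-C6 drops to a single bond, and C6-C7 rises to a double bond. So the carbon-carbon double bond stands between C7 and C2 on one side and between C7 and C6 on the other.

What stays untouched? The trimethylsilyloxy group stays on C7, the methyl group stays on C6, and C2 keeps its hydrogen. C1 keeps its methyl group and its doubly bonded oxygen. Neither side shows a change at silicon.

How high is the barrier to this shift of C1 from O5 to O9?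

Energies are electronic, at B3LYP-D3(BJ)/def2-SVP; the barrier is counted from the minimum at the reactant end of the path; each number in a solvent rests on single points at the gas-phase geometries and is set against the gas phase; 0.5 kcal/mol or less counts as about the same. The calculation finds a barrier of 15.8 kcal/mol in the gas phase.

For acetonitrile, the conductor-like model raises the barrier by 0.2 kcal/mol; SMD lowers it by 0.2 kcal/mol: both count as about the same as in the gas phase. For toluene, the conductor-like model raises the barrier by 0.1 kcal/mol; SMD lowers it by 0.4 kcal/mol: both count as about the same as in the gas phase. Between the two solvents in the conductor-like model the barrier differs by 0.1 kcal/mol, which counts as about the same.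

By charge is meant the IAO charge. The labelled atoms as drawn are C1, C2, O5, C6, C7 and O9: at them O9-C1 forms, O5-C1 breaks, C6-C7 rises to a double bond, C2-O5 rises to a double bond, O9-C6 drops to a single bond and C7-C2 drops to a single bond. Signs aside, the labelled atoms bear about as much charge at the transition state as at the reactant end of the path. Of every 100 steps computed alike whose labelled atoms bear about as much charge, signs aside, at the transition state, acetonitrile in the conductor-like model lowers the barrier in 46, leaves it about the same in 36 and raises it in 18: this step is one of the 36 with about the same barrier; in SMD acetonitrile leaves this step's barrier about the same.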